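`C/[C:5](=[CH:7]/[C:4](C(F)(F)F)=[O:3])[O:2][C:8](=O)c1ccco1`

The discussion of this case can begin with the drawing, which places every reacting atom. C5 carries a methyl group and the oxygen O2, and a double bond joins it to C7, a carbon with one hydrogen. Beside C7 stands C4, which bears a trifluoromethyl group and the carbonyl oxygen O3. O2 is the ester oxygen: it holds the acyl carbon C8, and C8 carries a furan ring and a carbonyl oxygen of its own. The step as drawn is `C/[C:5](=[CH:7]/[C:4](C(F)(F)F)=[O:3])[O:2][C:8](=O)c1ccco1>>C[C:5](/[CH:7]=[C:4](/C(F)(F)F)[O:3][C:8](=O)c1ccco1)=[O:2]`. As drawn, from left to right, this step is a 1,5-shift of an acyl group between the two oxygens of an enol ester of a 1,3-dicarbonyl compound.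

Read from the two sides of the drawing, O3-C8 forms and O2-C8 breaks. Along the chain, C5-O2 rises to a double bond and O3-C4 drops to a single bond, while C4-C7 rises to a double bond and C7-C5 drops to a single bond.

From the structures one would expect O3 to attack C8, with O2 leaving subsequently. The forecaster reasoned that the new bond at O3 would be substantially developed while the bond to O2 was still largely intact. It concluded that the path would run in two stages, addition and then elimination. The forecaster judged that the transition state should sit roughly in the middle of the path. The forecaster argued that the trifluoromethyl group would weaken O3 as a nucleophile, and that building tetrahedral character at C8 would add to the cost of the climb.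

In what follows, barriers are counted from the minimum at the reactant end of the path; unless something else is named they are given in electronic energy, in the gas phase, at B3LYP-D3(BJ)/def2-SVP; by bond order is meant the Wiberg bond order in the IAO basis, by charge the IAO charge.

The atom to watch along the path is C8, with its two oxygens O2 and O3. In the calculation, at 3% of the stretch of the path in which the bonds change the electronic energy at B3LYP-D3(BJ)/def2-SVP in the gas phase is 4.0 kcal/mol above the minimum at the reactant end of the path, with O3-C8 at 2.37 Å (bond order 0.05), O2-C8 at 1.41 Å (0.89).

Where does the transition state lie? The transition state comes at 52% of the stretch of the path in which the bonds change. The blind forecast that the transition state would be central holds: judged by how far the bond changes have come, the transition state is central.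

The same two oxygens are the ones to read again at C8. Here, at 52% of the stretch of the path in which the bonds change the electronic energy at B3LYP-D3(BJ)/def2-SVP in the gas phase is 16.3 kcal/mol above the minimum at the reactant end of the path, with O3-C8 at 1.77 Å (bond order 0.45), O2-C8 at 1.77 Å (0.44). At 52% of that stretch the path is not yet at its end: the energy there lies 15.8 kcal/mol above the minimum at the product end of the path. The calculation gives a 0.5 kcal/mol reaction energy in electronic energy between the minima at the two ends of the path at B3LYP-D3(BJ)/def2-SVP in the gas phase.

How high is the climb? The transition state stands at a barrier of 16.3 kcal/mol in electronic energy above the minimum at the reactant end of the path at B3LYP-D3(BJ)/def2-SVP in the gas phase. Beside it stands a barrier of 18.3 kcal/mol in electronic energy above the minimum at the reactant end of the path at ωB97M-V/def2-TZVP//B3LYP-D3(BJ)/def2-SVP in the gas phase. On the height, the blind forecast of 28.0 kcal/mol for the barrier in electronic energy above the minimum at the reactant end of the path at B3LYP-D3(BJ)/def2-SVP in the gas phase lies 11.7 kcal/mol over the calculated value.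

Do O2-C8 and O3-C8 change together, or one after the other? The blind forecast that O3-C8 would change before O2-C8 along the path does not hold: along the path O2-C8 and O3-C8 change together. O3-C8 is half changed at 54% of the stretch of the path in which the bonds change, and O2-C8 is half changed at 49% of that stretch.

As for the overall form of the path, the blind forecast that the path would run in two stages does not hold: the path has a single stage.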